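The forecaster had the drawn reactant and product, the list of bonds that change, the level and the medium, and it had no number from the calculation. The step as drawn is `O=[C:8]1[CH:9]=[C:1](Cl)[C@@H:2]1F>>O=[C:8]=[CH:9]/[C:1](Cl)=[CH:2]\F`.

As drawn, from left to right, this step is an electrocyclic ring opening of a cyclobutenone to a vinylketene.

Look at the drawing the way one looks at a substrate before planning a reaction. The reactant is a four-membered ring made of C8, C9, C1 and C2. C8 carries the carbonyl oxygen, C1 carries chlorine, and C2 carries fluorine and one hydrogen. C9 and C1 share the ring double bond. One bond breaks, C8-C2, and none forms. C8-C9 rises to a double bond in the ketene, C1-C2 rises to a double bond, and C9-C1 drops to a single bond. In the product as drawn, the fluorine on C2 stands on the same side of C1-C2 as C9.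

From that drawing the forecaster reasoned that the fluorine must rotate inward as the ring opens, with the hydrogen going outward. It thought that fluorine strongly preferred to rotate outward. The forecaster argued that inward rotation would push the fluorine lone pairs against the filled orbitals at the breaking bond. The forecaster expected this path to be considerably harder than the opening of the parent cyclobutenone. The chlorine on C1 was thought to matter only modestly. The forecaster judged that the carbonyl at C8 would ease the opening, but that it would leave the inward fluorine penalty in place. The forecaster concluded with one figure for the barrier.

The forecaster pictured the transition state with C8-C2 stretched past its normal length yet still short of dissociation, and with the ends of the ring partly rotated. It reasoned that the inward path should have a longer C8-C2 bond at the transition state than the outward path. The forecaster argued that a step going downhill over a hard climb should place the transition state roughly midway along the path, neither clearly early nor clearly late.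

Now the calculation. Unless something else is named, an energy here is an electronic energy at M06-2X/def2-TZVP on geometries from B3LYP-D3(BJ)/def2-SVP in the gas phase, and a barrier is counted from the minimum at the reactant end of the path.

Opening this ring takes a barrier of 34.4 kcal/mol in electronic energy above the minimum at the reactant end of the path at M06-2X/def2-TZVP//B3LYP-D3(BJ)/def2-SVP in the gas phase. On that figure, the blind forecast of 35.0 kcal/mol for the barrier in electronic energy above the minimum at the reactant end of the path at M06-2X/def2-TZVP//B3LYP-D3(BJ)/def2-SVP in the gas phase came out 0.6 kcal/mol too high, which counts as a hit. End to end, the step has a reaction energy in electronic energy between the minima at the two ends of the path at M06-2X/def2-TZVP//B3LYP-D3(BJ)/def2-SVP in the gas phase that comes to -2.7 kcal/mol.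

The saddle point itself has a single imaginary frequency of 596i cm-1. Along the path the bonds change in one stage.

Turning to the bond that breaks, the optimised structures have C8-C2 at 1.57 Å at the reactant end of the path and C8-C2 at 2.12 Å at the transition state. As for the stretch, the forecast of 2.15 Å for C8-C2 came out 0.03 Å too long, which counts as a hit.

Next come the electrons. The charges are IAO charges and the bond orders are of Wiberg's kind, in the IAO basis, at B3LYP-D3(BJ)/def2-SVP. For the carbonyl carbon the charges are 0.36 e on C8 at the reactant end of the path and 0.41 e on C8 at the transition state. For the carbon bearing fluorine they are 0.13 e on C2 at the reactant end of the path and 0.05 e on C2 at the transition state.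

The transition state carries a bond order of 0.39 for C8-C2, a bond order of 1.32 for C8-C9 and a bond order of 1.29 for C1-C2. The same structure has a bond order of 1.39 for C9-C1. C8-C2 has covered 59% of the way to its product bond order.

Where the saddle point lies on the path is the remaining question. The blind forecast that the transition state would be central holds: the saddle point is central.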